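Start with what sits around the reacting atoms, in the cation as you have it here: `CC[C:8](=[CH2:9])[C:2](=[OH+])[C:3](C(F)(F)F)=[CH2:1]`. Which groups do you see? C2 is the carbonyl carbon of a protonated ketone, and the formal positive charge is drawn on its oxygen, which carries a hydrogen. On one side of C2 stands C3, which bears a trifluoromethyl group and is double-bonded to the methylene end C1. On the other side stands C8, which bears an ethyl group and is double-bonded to the methylene end C9. Both methylene ends carry hydrogens alone.

The whole step as drawn is `CC[C:8](=[CH2:9])[C:2](=[OH+])[C:3](C(F)(F)F)=[CH2:1]>>CC[C+:8]1[CH2:9][CH2:1][C:3](C(F)(F)F)=[C:2]1O`. As drawn, from left to right, this step is a Nazarov cyclisation.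

What has to change? Follow the labels. The two methylene ends meet, and C9-C1 forms. C3-C1 drops to a single bond. C9-C8 drops to a single bond. C2-C3 rises to a double bond. Does any bond break? None does in this step, and the trifluoromethyl group and the ethyl group stay on the carbons that bore them.

What is new in the product, `CC[C+:8]1[CH2:9][CH2:1][C:3](C(F)(F)F)=[C:2]1O`? It holds a five-membered ring. In that ring, C2 now bears a hydroxyl group and shares its double bond with C3, C9 and C1 are methylene members joined to each other, and the formal positive charge stands on C8, beside the ethyl group.

Geometries from B3LYP-D3(BJ)/def2-SVP; on them electronic energies in the gas phase, barriers from the reactant at its lowest located minimum. 14.8 kcal/mol at B3LYP-D3(BJ)/def2-SVP, 15.5 kcal/mol at ωB97M-V/def2-TZVP: this step's barrier moves by +0.7 kcal/mol between the two. Eight of ten of the 133 steps of its class computed alike show a move between -3.5 kcal/mol and +0.5 kcal/mol, with a median of -1.3 kcal/mol: this step lies over the upper end of that span. In eight of ten or more of these steps the class's median, added to the barrier at B3LYP-D3(BJ)/def2-SVP, gave the barrier at ωB97M-V/def2-TZVP to within 2.2 kcal/mol: on a next step of the class computed alike allow for that much. For this step too the sum came within the allowance: 13.5 kcal/mol, 2.0 kcal/mol from its barrier at ωB97M-V/def2-TZVP; that allowance is the span's longer side: a step can lie beyond the nearer end of the span and within the allowance; without the median added the miss is 0.7 kcal/mol; this step is one of the 133 steps counted.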